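`C[C:8]1=[C:2](c2cccc(C(F)(F)F)c2)[O:9][C:10](=[O:6])[C:7]1=[O:3]`

O9-C10 and C10-C7 are the bonds at stake in `C[C:8]1=[C:2](c2cccc(C(F)(F)F)c2)[O:9][C:10](=[O:6])[C:7]1=[O:3]>>C[C:8]([C:2](c1cccc(C(F)(F)F)c1)=[O:9])=[C:7]=[O:3].[C-:10]#[O+:6]`: both have to break, and no pair of atoms has a new bond to make. The step drawn here, read from left to right, is a loss of carbon monoxide from a furan-2,3-dione to an alpha-oxoketene.

What is the reactant? It is a five-membered ring of C8, C2, O9, C10 and C7, with O9 as its one ring oxygen. C10 and C7 are neighbours in the ring, and each carries a carbonyl oxygen outside it: O6 on C10, O3 on C7. C8 bears a methyl group, and C2 bears a phenyl ring with a trifluoromethyl group meta to the point of attachment. The ring's carbon-carbon double bond joins C8 and C2.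

What leaves the ring? C10 departs with O6, its one remaining partner. The C10-O6 bond, drawn double in the ring, is drawn triple in `[C-:10]#[O+:6]`, with a formal negative charge on C10 and a formal positive charge on O6.

What remains? The open chain `C[C:8](=[C:7]=[O:3])[C:2](=[O:9])c1cccc(C(F)(F)F)c1`. O9 has C2 as its sole partner, and O9-C2 rises to a double bond. C2 is then a ketone carbon bearing the phenyl ring. C8-C2 drops to a single bond, and C7-C8 rises to a double bond. C7 stands between C8 and O3, with a double bond drawn to each.

The geometries are those optimised in the gas phase, and a solvent model enters by single-point energies on them; the level is B3LYP-D3(BJ)/def2-SVP throughout, and the kind of energy is electronic; the zero of every barrier is the reactant at its lowest located minimum. From a conductor-like polarizable continuum model of acetonitrile to the SMD (solvation model based on density) continuum model of acetonitrile this step's barrier goes from 38.2 kcal/mol to 39.6 kcal/mol: a change of +1.4 kcal/mol. Looking at all 368 counted steps of this class, the shifts centre on a median of +1.2 kcal/mol, with eight of ten inside +0.9 kcal/mol to +1.5 kcal/mol; this step belongs to those counted and lies within that span. Where a further step of this class comes in, the barrier in the conductor-like model of acetonitrile plus 1.2 kcal/mol serves as the estimate of the one in the SMD model of acetonitrile; the margin that goes with the estimate is 0.3 kcal/mol (so far does the span reach from its median); the margin is on the shift alone, not on how true either model is. On the present step 38.2 kcal/mol plus 1.2 kcal/mol comes out at 39.4 kcal/mol, and the calculation in the SMD model of acetonitrile has 39.6 kcal/mol; the two lie 0.2 kcal/mol apart, inside the margin; without the 1.2 kcal/mol of the rule the gap is 1.4 kcal/mol.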